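Take the drawn structures and read them with me: `C(NCc1ccccc1)(=O)[C@@H]1N(CCCC1)S(=O)(=O)/[CH:4]=[CH:2]/c1ccccc1.[CH:1]1[CH:9]=[CH:8]C[CH:6]=1>>C(NCc1ccccc1)(=O)[C@H]1CCCCN1S([C@@H:4]1[C@@H:6]2[CH:1]=[CH:9][C@@H:8](C2)[C@H:2]1c1ccccc1)(=O)=O`. What do you see on the left? The substrate has an alkene made of C4 and C2, with the sulfonyl group on C4 and the phenyl group on C2. The sulfur is bonded to the nitrogen of a six-membered ring, and that ring carries the benzyl amide. The cyclopentadiene is a five-membered ring with the double bonds C8-C9 and C1-C6. What must change? Two bonds form, C2-C8 and C4-C6. C4-C2 becomes single, C8-C9 and C1-C6 each drop to a single bond, and C9-C1 turns into a double bond. In the product, the methylene group of the old five-membered ring bridges C8 and C6.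

The reaction is a Diels-Alder reaction.

Now put yourself in the place of somebody with no numbers. The forecaster saw the drawings, the bonds that change, the method and the questions, but no number. How high should the barrier be? The forecaster thought the sulfonyl group a weaker acceptor than a carbonyl group, and it concluded that activation should be moderate. The phenyl group on C2 should work against reaction, because its conjugation with the alkene would be lost as C2 pyramidalised. The forecaster reasoned that contacts between the diene and the aryl and sulfonyl groups would add to the apparent barrier, and it judged that penalty to be partial.

And the two forming bonds? The forecaster argued that negative charge gathering on C4 would be stabilised by the sulfonyl group, and that C2 would be the electrophilic end of the alkene. It reasoned that this should favour earlier bonding at C2-C8. The forecaster thought the phenyl group would partly offset this through its preference to stay conjugated, so the asynchrony should be moderate. It expected C2-C8 to be the shorter forming bond, with C4-C6 the longer one.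

Now you can turn to the calculation. OrbMol v2 (a neural network potential) yielded energies and geometries. The potential was built to copy ωB97M-V/def2-TZVPD. Geometries and energies both carry a correction from a small network taught on similar steps at the potential's target DFT level. Note the convention: the measure is gas-phase electronic energy, from the complex of the two partners.

How high is the climb? The computation gives a 17.3 kcal/mol barrier. The blind guess of 21.0 kcal/mol for the barrier ended up 3.7 kcal/mol too high. For the step as a whole, you have an energy change of -23.5 kcal/mol between the two end minima. Only one starting conformer and arrangement of the partners was followed.

Next, look at the bonds themselves. GFN2-xTB gave both the charges and the Wiberg bond orders. The two forming bonds show a C2-C8 bond order of 0.29 in the transition state and a C4-C6 bond order of 0.33. The alkene of the substrate has a C4-C2 bond order of 1.48. Inside the cyclopentadiene you read a C8-C9 bond order of 1.49, a C9-C1 bond order of 1.39 and a C1-C6 bond order of 1.46. Which way has charge moved between the partners? The substrate has taken up electron density at the saddle point, and the cyclopentadiene has given up electron density at the saddle point.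

What about the distances? The product has C2-C8 at 1.57 Å at the product end of the path and a C4-C6 distance of 1.56 Å at the path's product end. Now go back to the saddle point, where the computed structure shows C2-C8 at 2.23 Å in the transition state. The guess of 2.15 Å for C2-C8 ended up 0.08 Å too short. Turning to C4-C6, the same structure shows C4-C6 measuring 2.20 Å in the transition structure. The guess of 2.30 Å for C4-C6 came out 0.10 Å too long. The sulfonyl group on the alkene lies under the diene (endo), and the other approach is not told here.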